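`C[C@@H:1]1[S:3][CH:5]=[C:7]1C1OCCO1>>C/[CH:1]=[C:7](\C1OCCO1)[CH:5]=[S:3]`

`COc1ccc([C:7]2=[CH:5][S:3][C@@H:1]2C)cc1>>COc1ccc(/[C:7]([CH:5]=[S:3])=[CH:1]\C)cc1`

The pair shown is made of two reactions of a single class: each time, from left to right as drawn, a four-electron ring opening of a 2H-thiete.

The two reactions differ in one group, the one on C7. The 1,3-dioxolan-2-yl member bears there a saturated five-membered ring with two oxygen atoms, joined to C7 through the ring carbon between those oxygens. The 4-methoxyphenyl member bears a benzene ring, joined to C7 through one ring carbon, with a methoxy group on the ring carbon opposite. On the left-hand side of each reaction stands a four-membered ring of S3, C5, C7 and C1, with a double bond between C5 and C7 and a methyl group on C1. On the right-hand side that ring is gone, and an open chain runs from C1 through C7 and C5 to S3. In both members the S3-C1 bond breaks. C7-C1 rises to a double bond, S3-C5 rises to a double bond, and C5-C7 drops to a single bond. The changed group stands directly on C7 on both sides: on the left on a ring atom of the C5-C7 double bond, on the right on an atom of the new C7-C1 double bond. The two oxygen atoms of the 1,3-dioxolan-2-yl group and the methoxy group of the 4-methoxyphenyl group lie further off.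

Only the kind of energy changes; level and medium stay B3LYP-D3(BJ)/def2-SVP and the gas phase; lower means more negative or less positive, and a lower member is named only where the two differ by more than 1.0 kcal/mol; the structures of reactants and products were optimised once, at B3LYP-D3(BJ)/def2-SVP, and their harmonic frequencies come from that level too; either member's reaction energy is a difference between the reactant and the product, each at its lowest located minimum: right-hand side less left-hand side; zero-point correction means adding, for each molecule, the energy that its harmonic vibrations keep at absolute zero. In electronic energy the reaction energy of the 1,3-dioxolan-2-yl member is -7.1 kcal/mol and that of the 4-methoxyphenyl member -4.3 kcal/mol; the two differ by 2.8 kcal/mol, with the 1,3-dioxolan-2-yl member the lower. For the reaction energy in the zero-point-corrected energy the calculation returns -7.5 kcal/mol for the 1,3-dioxolan-2-yl member and -4.8 kcal/mol for the 4-methoxyphenyl member: a difference of 2.7 kcal/mol, and the 1,3-dioxolan-2-yl member lies lower. On paper, the 4-methoxyphenyl member's reaction forwards and the 1,3-dioxolan-2-yl member's backwards add up to an exchange, whose energy is the 4-methoxyphenyl member's reaction energy less the 1,3-dioxolan-2-yl member's. On going from electronic energy to the zero-point-corrected energy the reaction energy of the 1,3-dioxolan-2-yl member shifts by -0.4 kcal/mol, the one of the 4-methoxyphenyl member by -0.5 kcal/mol; with its sign, the difference is +2.8 kcal/mol before and +2.7 kcal/mol after the change, 0.1 kcal/mol apart. For 87 counted pairs from 82 reactions of the class, by size, reaction energies shift by 0.1 kcal/mol in the median and differences change by 0.1 kcal/mol; eight in ten differences change by no more than 0.3 kcal/mol; 64 pairs can be ranked in electronic energy, and in the zero-point-corrected energy the ranking is unchanged in 64, reversed in none and lost, as too close, in none; this pair was itself counted for the class. For one more pair from the class, take the difference as it stands in electronic energy and use that value in the zero-point-corrected energy: eight pairs out of ten stay within 0.3 kcal/mol; in 64 of the 64 ranked pairs the lower member stays the same; for a single reaction energy the median shift, 0.1 kcal/mol, is not above the 0.1 kcal/mol by which a difference changes; whether the harmonic treatment is right in itself, these counts do not say. Carried over unchanged, this pair's difference would be off by 0.1 kcal/mol, within the 0.3 kcal/mol allowed; and the 1,3-dioxolan-2-yl member keeps the lower reaction energy from electronic energy to the zero-point-corrected energy.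

How often such an estimate holds was counted on some computed cases of the class; for further cases it may hold less often.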